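`C[C:8]#[N+:9][S-:4].C/[CH:6]=[N:1]/c1ccccc1`

The bonds to look for are C8-N1 and S4-C6, in this reaction: `C[C:8]#[N+:9][S-:4].C/[CH:6]=[N:1]/c1ccccc1>>C[C:8]1=[N:9][S:4][C@@H:6](C)[N:1]1c1ccccc1`. The step drawn here, read from left to right, is a 1,3-dipolar cycloaddition of a nitrile sulfide to an imine.

On the left stand two molecules. The nitrile sulfide is a short chain: a methyl group on C8, C8 triple-bonded to N9, and N9 bonded to S4, with a formal plus charge on N9 and a formal minus charge on S4. In the imine, C6 carries a methyl group and one hydrogen and is double-bonded to N1, and N1 carries a phenyl ring. That methyl group and the phenyl ring are drawn on opposite sides of the double bond. On the right stands one molecule with no formal charges. Two bonds form: C8-N1 joins the nitrile carbon to the imine nitrogen, and S4-C6 joins the sulfur to the imine carbon. No bond is gone outright. C8-N9, triple on the left, is drawn double in the product, and N1-C6 drops to a single bond. The new ring has five atoms: C8, N9, S4, C6 and N1. N1 now bears three carbons: C8, C6 and the phenyl ring. C6 now has four different partners, S4, N1, a methyl group and a hydrogen, and the product is drawn as one enantiomer.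

One set of geometries, optimised at B3LYP-D3(BJ)/def2-SVP, serves both levels; by reaction energy is meant the difference between the separate, relaxed molecules of the two sides; the energies are electronic, in the gas phase. At B3LYP-D3(BJ)/def2-SVP this step's reaction energy is -39.4 kcal/mol; at B3LYP-D3(BJ)/def2-TZVP it is -35.5 kcal/mol; that is a shift of +3.9 kcal/mol. In this class, with 69 steps counted, shifts run from +3.6 kcal/mol to +6.6 kcal/mol in eight cases of ten, with a median of +5.1 kcal/mol; this step is among those counted and lies inside that span. On a further step of the class, the class's rule gives its reaction energy at B3LYP-D3(BJ)/def2-TZVP as the one at B3LYP-D3(BJ)/def2-SVP plus 5.1 kcal/mol, with a margin of 1.5 kcal/mol, as far as that span reaches from the median; what the margin covers is the shift's spread among the counted steps, not the error of either level. This step by the rule: -39.4 kcal/mol plus 5.1 kcal/mol comes to -34.3 kcal/mol; at B3LYP-D3(BJ)/def2-TZVP the calculation gives -35.5 kcal/mol; 1.2 kcal/mol apart, inside the margin.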